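In `N#CC[C:5]#[N+:3][S-:1].C[CH:4]=[O:7]>>C[C@H:4]1[C:5](CC#N)=[N:3][S:1][O:7]1`, a cyanomethyl group sits on C5, the carbon end of the nitrile sulfide, and a methyl group and a hydrogen sit on C4, the carbonyl carbon of acetaldehyde. The step drawn here, read from left to right, is a 1,3-dipolar cycloaddition of a nitrile sulfide to a carbonyl group. This way round is one of two ways in which these two partners could add; calculation alone does not settle which way such partners take in an experiment.

What does each molecule bring? The nitrile sulfide brings the chain C5, N3, S1: C5 is triply bonded to N3, which bears a formal positive charge, and S1 at the other end bears a formal negative charge. Acetaldehyde brings the double bond C4-O7.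

Which bonds change? C5-C4 forms between the two carbons, and S1-O7 forms between sulfur and oxygen. C5-N3 is drawn triple on the left and double on the right, and C4-O7 drops to a single bond.

What is new in the product? A five-membered ring of C4, C5, N3, S1 and O7 closes, and both formal charges are gone. C4 is now a stereocentre, with bonds to C5 and O7 beside its methyl group and hydrogen, and S1 stands between N3 and O7.

Harmonic frequencies, geometries and energies all come from B3LYP-D3(BJ)/def2-SVP; ideal gases, 1 atm each, 298.15 K; both barriers are heights above the separated molecules; throughout this class two molecules meet at the saddle point. A free energy of activation holds more than the electronic barrier: the changes in zero-point energy and thermal enthalpy, and the entropy change times minus the temperature. This step's barrier goes from 11.9 kcal/mol in electronic energy to 26.0 kcal/mol in free energy: by +14.1 kcal/mol. At the saddle point the two partners travel and tumble as one body; the free motion that is lost shows in the entropy term, +13.5 kcal/mol by itself. The median of the corrections over 52 counted steps of this class is +13.8 kcal/mol; between +12.3 kcal/mol and +15.1 kcal/mol lie four of five; the step told here lies inside that range. A margin of 1.5 kcal/mol around the electronic barrier plus 13.8 kcal/mol took in at least four in five of these steps: keep it for a further step. This step's own sum, 25.7 kcal/mol, misses the computed 26.0 kcal/mol by 0.3 kcal/mol: inside the margin.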